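I start with the drawings. The dipole is `[CH2:5]=[N+:8]=[N-:7]`: a methylene carbon C5, a central nitrogen N8, a terminal nitrogen N7. Its partner is `CC(C)N1C(=O)[CH:6]=[CH:1]C1=O`, a five-membered imide ring with an isopropyl group on its nitrogen. C6 and C1 are the two alkene carbons, and each has a carbonyl group as its neighbour. The product is `CC(C)N1C(=O)[C@H:1]2[N:7]=[N:8][CH2:5][C@H:6]2C1=O`. I read the changes off the labels. C5-C6 forms. N7-C1 forms. C6-C1 drops to a single bond, and so does C5-N8. At the saddle point the reacting atoms make a ring of five atoms.

What would one say from the structures alone? The forecaster reasoned that the dipole has a high filled orbital weighted on its carbon end. It reasoned that the two carbonyl groups pull the empty orbital of the alkene down. The forecaster concluded that this orbital match should put the barrier at the low end for cycloadditions. On the energy of reaction, the forecaster argued that a pi bond and the dipole's pi system are traded for two sigma bonds and a nitrogen-nitrogen double bond. It thought that the dipole itself starts high in energy, so the step should release a great deal.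

Now I need an energy, and I fix the convention: unless something else is named, an energy here is an electronic energy at ωB97M-V/def2-TZVP on geometries from B3LYP-D3(BJ)/def2-SVP in the gas phase, and a barrier is counted from the separated molecules. For this saddle point the calculation finds a barrier of 8.1 kcal/mol in electronic energy above the separated molecules at ωB97M-V/def2-TZVP//B3LYP-D3(BJ)/def2-SVP in the gas phase. On the height of the climb, the blind forecast of 10.0 kcal/mol for the barrier in electronic energy above the separated molecules at ωB97M-V/def2-TZVP//B3LYP-D3(BJ)/def2-SVP in the gas phase came out 1.9 kcal/mol too high, which counts as a hit. The blind forecast of -41.0 kcal/mol for the reaction energy in electronic energy between the separate, relaxed molecules of the two sides at ωB97M-V/def2-TZVP//B3LYP-D3(BJ)/def2-SVP in the gas phase came out 0.7 kcal/mol too low, which counts as a hit.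

That was the bare electronic number. I go on, one kind of energy at a time. With the vibrations' lowest level counted in, I get a barrier of 9.9 kcal/mol in electronic energy with zero-point energy above the separated molecules at ωB97M-V/def2-TZVP//B3LYP-D3(BJ)/def2-SVP in the gas phase. Next the thermal terms: going from electronic energy to enthalpy at B3LYP-D3(BJ)/def2-SVP in the gas phase moves the barrier, counted from the separated molecules, by 1.0 kcal/mol, which counts as about the same. Then the free energy. The free energy of activation is the difference in free energy between the saddle point and the chosen starting point, with the enthalpy and the entropy term at a given temperature and standard state both in it. In the plain harmonic treatment, going from electronic energy to free energy (harmonic, 1 atm) at B3LYP-D3(BJ)/def2-SVP in the gas phase raises the barrier, counted from the separated molecules, by 13.4 kcal/mol. The same saddle point then carries a barrier of 21.4 kcal/mol in free energy (harmonic, 1 atm) above the separated molecules at ωB97M-V/def2-TZVP//B3LYP-D3(BJ)/def2-SVP in the gas phase. The standard state is the next switch, and it yields a barrier of 19.5 kcal/mol in free energy (harmonic, 1 M) above the separated molecules at ωB97M-V/def2-TZVP//B3LYP-D3(BJ)/def2-SVP in the gas phase. Last I change the handling of the low modes, which leaves a barrier of 21.9 kcal/mol in free energy (low modes after Grimme, 1 atm) above the separated molecules at ωB97M-V/def2-TZVP//B3LYP-D3(BJ)/def2-SVP in the gas phase.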